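How far along its path does the saddle point of this ring closure lie, and does that go with the other steps of its class?

Take the reaction as drawn, `O=[C:2]=[C:8](OC(F)(F)F)/[CH:6]=[CH:9]\[CH:3]=[CH2:5]>>O=[C:2]1[CH2:5][CH:3]=[CH:9][CH:6]=[C:8]1OC(F)(F)F`: the new bond C2-C5 forms, C2-C8 drops to a single bond, C6-C9 drops to a single bond, and C3-C5 drops to a single bond, while C8-C6 rises to a double bond and C9-C3 rises to a double bond. As drawn, from left to right, this step is a six-electron ring closure of a dienylketene to a cyclohexa-2,4-dienone.

Let us go through it atom by atom, starting with the open molecule, `[CH2:5]=[CH:3]/[CH:9]=[CH:6]\[C:8](=[C:2]=O)OC(F)(F)F`. It is a chain of six carbons with an oxygen at one end. C2 carries that oxygen through a double bond and has a second double bond to C8: these three atoms are the ketene unit. C8 bears the trifluoromethoxy group, attached through its oxygen, and no hydrogen. From C8 a single bond runs to C6, then comes a double bond from C6 to C9, a single bond from C9 to C3, and a double bond from C3 to the methylene end C5. C6, C9 and C3 each bear one hydrogen, and C5 bears two.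

The two ends of the chain are C2 and C5. Counting along it gives C2, C8, C6, C9, C3 and C5, so joining the ends closes a six-membered ring. The new bond C2-C5 links a carbon bearing a double-bonded oxygen to a carbon bearing two hydrogens.

Now look at the product, `O=[C:2]1[CH2:5][CH:3]=[CH:9][CH:6]=[C:8]1OC(F)(F)F`. C2 is a ring carbonyl carbon, bonded to its oxygen, to C8 and to C5. C5 is a ring methylene carbon between C2 and C3, with its two hydrogens. The ring double bonds are C9-C3 and C8-C6, and the trifluoromethoxy group stays on C8, right next to the carbonyl carbon C2. No hydrogen moves: each carbon bears as many hydrogens in the ring as it did in the chain. No bond is lost outright either, since every link of the chain is still there in the ring, as a single or a double bond. Six bonds change in this one step, one of them new and five of them changing order.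

Counted from the minimum at the reactant end of the path, the energies are electronic, at B3LYP-D3(BJ)/def2-SVP in the gas phase; how far a bond has come is measured by the share made of its change in Wiberg bond order from end to end of the path. The step has a barrier of 2.4 kcal/mol and a reaction energy of -38.1 kcal/mol. The saddle point in numbers: C2-C5 2.36 Å (bond order 0.20). The forming bond has come 18% of its way at the saddle point; the 94 steps of its class computed alike show a median of 28%, eight of ten between 25% and 29%: this step lies under the lower end of that span. Cut in two at their median reaction energy, -28.2 kcal/mol, these steps stand so: the more downhill half has its saddle points at a median of 27%, the other half at 28%: within a point of each other: in this class the two halves do not part; this step is of the more downhill half. Beside two other classes computed alike, from the most downhill on, each with its median reaction energy and the median of how far the bonds have come at its saddle points: a 1,3-dipolar cycloaddition of a nitrile ylide to an alkyne, 46 steps: -91.5 kcal/mol, 16%; this step's class, 94 steps: -28.2 kcal/mol, 28%; a retro-Diels-Alder loss of an alkyne from a 7-oxanorbornadiene to a furan, 90 steps: +11.2 kcal/mol, 60%. In this step's class the bonds have come within 3 points of the class's median in eight of ten or more of the steps: so much to allow for on a next step of the class.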